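The bonds to be made and broken can be read from `[CH:2]#[N+:1][CH2-:3].CO/[CH:8]=[CH:9]/C>>CO[C@H:8]1[CH2:3][N:1]=[CH:2][C@@H:9]1C`. Two bonds form, C2-C9 and C3-C8, and no bond breaks outright: C9-C8 drops to a single bond, and the triple link between N1 and C2 in the three-atom reactant `[CH:2]#[N+:1][CH2-:3]` appears as a double link in the product `CO[C@H:8]1[CH2:3][N:1]=[CH:2][C@@H:9]1C`. The link between N1 and C3 is drawn single on both sides. In the three-atom reactant the atoms run C2, N1, C3 in a chain: C2 carries one hydrogen, C3 carries two, N1 bears a formal positive charge and C3 a formal negative one. In the alkene `C/[CH:9]=[CH:8]/OC`, C8 carries the methoxy group and C9 the methyl group, and each of them holds one hydrogen. The two ends of the chain, C2 and C3, are the atoms that take up the alkene, so N1 itself gains no new neighbour. The pairing is read from the drawn product: C3 is joined to the methoxy-bearing C8, and C2 to the methyl-bearing C9. Counting round the product gives C2, C9, C8, C3 and N1, a five-membered ring with one nitrogen and four carbons. Both formal charges are absent from the drawing of the product, where N1 has two neighbours and a double bond to C2. C8 and C9 each end with four different substituents, and the product is drawn with both as stereocentres. C3 is now a methylene group in the ring, between N1 and C8, while C2 keeps its hydrogen and becomes the imine carbon. A single saddle point separates the two reactants from the product, and its height is the question.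

Each number in a solvent rests on single points at the gas-phase geometries, in electronic energy at B3LYP-D3(BJ)/def2-SVP, and is set against the gas phase; the barrier is counted from the complex of the two partners; up to 0.5 kcal/mol counts as about the same. For this step the calculation gives a barrier of 15.4 kcal/mol in the gas phase. Acetonitrile raises the barrier by 1.8 kcal/mol in the conductor-like model and raises it by 1.7 kcal/mol in SMD. Toluene raises the barrier by 0.9 kcal/mol in the conductor-like model and raises it by 0.5 kcal/mol in SMD: the second counts as about the same as in the gas phase. In the conductor-like model the barrier comes out 0.9 kcal/mol higher in acetonitrile than in toluene. The charges are IAO charges. The labelled atoms are N1, C2 and C3 of the three-atom reactant and C8 and C9 of the alkene; at them C2-C9 and C3-C8 form, and C9-C8 drops to a single bond. At the transition state the labelled atoms bear 0.15 e less charge, signs aside, than at the reactant end of the path. Take 100 steps computed alike whose labelled atoms bear over 0.10 e less charge, signs aside, at the transition state: acetonitrile in the conductor-like model lowers the barrier in 31 of them, leaves it about the same in 36 and raises it in 33; this step is among the 33 with the higher barrier; in SMD acetonitrile raises this step's barrier.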